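Question: for the step `C[C@@:3]1(CC#N)[CH2:8][O:2][C:5]1=O>>C[C:3](CC#N)=[CH2:8].O=[C:5]=[O:2]`, which bonds change between the labelled atoms, and what barrier does the calculation give for it?

The step drawn here, read from left to right, is a loss of carbon dioxide from a beta-lactone ([2+2] cycloreversion to an alkene).

Answer: the bonds to be broken are C3-C5 and C8-O2, and the bonds to be made are double bonds between atoms that are already joined: C3-C8 rises to a double bond, and O2-C5 rises to a double bond. No pair of atoms that starts unbonded ends up bonded. The reactant holds a four-membered ring that runs from C3 to C8, on to O2, on to C5 and back to C3. C5 is the carbonyl carbon of the ring ester: it bears an exocyclic oxygen by a double bond and is joined to the ring oxygen O2. C8 is a methylene carbon with two hydrogens, placed between C3 and O2. C3 is a quaternary carbon and a stereocentre: beyond its ring neighbours C8 and C5 it bears a methyl group and a cyanomethyl group. The cyano group stands one methylene away from C3, and its carbon-nitrogen triple bond is the same on both sides of the arrow. The two bonds that break share no atom and lie opposite each other in the ring, so the ring comes apart into two fragments, C3 with C8 and O2 with C5. No hydrogen changes its place as drawn. In the products C3 bears the methyl and cyanomethyl groups and is no longer a stereocentre, C8 is a terminal methylene, and C5 bears O2 and the former carbonyl oxygen as the two oxygens of carbon dioxide.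

Geometries from B3LYP-D3(BJ)/def2-SVP; on them electronic energies in the gas phase, barriers from the reactant at its lowest located minimum.

The barrier of this step: 45.7 kcal/mol at M06-2X/def2-TZVP; 44.5 kcal/mol at ωB97M-V/def2-TZVP; the move, -1.2 kcal/mol.

In its class, 166 steps computed alike, the same change comes to -0.6 kcal/mol in the median and to between -1.2 kcal/mol and 0.0 kcal/mol in eight of ten: this step lies at the lower edge of that span.

The barrier at M06-2X/def2-TZVP with the class's median added came within 0.6 kcal/mol of the barrier at ωB97M-V/def2-TZVP in eight of ten or more of these steps: allow for as much on a next step of the class.

Tried on this step: 45.1 kcal/mol expected, 44.5 kcal/mol found at ωB97M-V/def2-TZVP: off by 0.6 kcal/mol, inside the allowance.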